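Notes to self on the ring opening `C[C@@]1(O)C[N@+:2]2(C)[CH-:9][C@H:1]12>>CC1(O)C[N:2](C)[CH:9]=[CH:1]1`. The forecaster could see the two drawn structures, the list of bonds that change, and which level and medium were asked for. It could see no energy, no length and no bond order from the calculation.

What the drawing gives anyone. In `C[C@@]1(O)C[N@+:2]2(C)[CH-:9][C@H:1]12` the atoms N2, C9 and C1 make a three-membered ring, and that ring shares an edge with a four-membered ring. N2 carries a formal positive charge and a methyl group, C9 a formal negative charge. N2-C1 breaks. C9-C1 rises to a double bond. What remains is the five-membered ring of `CC1(O)C[N:2](C)[CH:9]=[CH:1]1`, with N2 drawn neutral and sitting next to the new double bond. The methyl and hydroxyl groups on the quaternary carbon stay where they are.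

Now the forecast. The forecaster reasoned that opening the small ring should release a lot of energy. It reasoned that the formal charge pair would be cancelled, and that the new double bond would gain from the neighbouring nitrogen lone pair. The forecaster thought the lone pair on the carbanion would be ready to push from the start, so that no reorganisation would have to be paid for. The forecaster concluded that the barrier should be small and that the transition state should come early. For the breaking bond it expected only a short stretch beyond an ordinary single bond at the saddle point.

Then the calculation, geometry before energy. The path has a single stage. The calculation gives N2-C1 measuring 1.48 Å at the reactant end of the path, and then N2-C1 measuring 1.80 Å at the transition state. The saddle point has a single imaginary frequency of 718i cm-1. For the electronic side of things, the bond orders are of Wiberg's kind, in the IAO basis and the charges are IAO charges, at B3LYP-D3(BJ)/def2-SVP. The calculation finds N2-C1 with a bond order of 0.50 at the transition state, alongside C9-C1 with a bond order of 1.35 and N2-C9 with a bond order of 0.88. On how far the breaking bond has gone, N2-C1 has covered 51% of the way to its product bond order. For the charges, the calculation gives a charge of 0.01 e on N2 at the reactant end of the path and a charge of -0.05 e on C1. At the saddle point it gives a charge of -0.11 e on N2 at the transition state and a charge of 0.03 e on C1.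

Energies next, and the convention to remember: the level is ωB97M-V/def2-TZVP//B3LYP-D3(BJ)/def2-SVP in the gas phase and the energies are given in electronic energy, unless something else is named; a barrier is counted from the minimum at the reactant end of the path. The calculation gives a reaction energy of -73.4 kcal/mol in electronic energy between the minima at the two ends of the path at ωB97M-V/def2-TZVP//B3LYP-D3(BJ)/def2-SVP in the gas phase. For the climb, checked across the functionals, the same saddle point gives a barrier in electronic energy above the minimum at the reactant end of the path in the gas phase of 14.7 kcal/mol at B3LYP-D3(BJ)/def2-SVP, 18.7 kcal/mol at M06-2X/def2-TZVP and 16.8 kcal/mol at ωB97M-V/def2-TZVP.

The verdicts, item by item. On the barrier: the blind forecast of 4.0 kcal/mol for the barrier in electronic energy above the minimum at the reactant end of the path at ωB97M-V/def2-TZVP//B3LYP-D3(BJ)/def2-SVP in the gas phase came out 12.8 kcal/mol too low. On the position of the transition state along the path: the blind forecast that the transition state would be early does not hold: this is a central transition state. On the length of the breaking bond: the blind forecast of 1.85 Å for N2-C1 at the transition state came out 0.05 Å too long, which counts as a hit.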